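`N#CC[C:9]1=[C:1](C(F)(F)F)[C@@H:7]2CC[C@H:8]1[C:5]2=[O:4]>>N#CC[C:9]1=[CH:8]CC[CH:7]=[C:1]1C(F)(F)F.[C-:5]#[O+:4]`

`CC(=O)OC[C:9]1=[C:1](C(F)(F)F)[C@H:7]2CC[C@@H:8]1[C:5]2=[O:4]>>CC(=O)OC[C:9]1=[CH:8]CC[CH:7]=[C:1]1C(F)(F)F.[C-:5]#[O+:4]`

Taken from left to right as drawn, the one reaction is a cheletropic loss of carbon monoxide from a cyclic ketone to a diene and so is the other.

The single change between the two structures is the group on C9: a cyanomethyl group in the cyanomethyl member, an acetoxymethyl group in the acetoxymethyl member. The left-hand side of each reaction is one molecule, a bicyclic ketone. Its six-membered carbon ring holds a double bond between C1 and C9, and the carbonyl carbon C5, which bears O4, bridges the ring atoms C7 and C8. The right-hand side is two molecules: a six-membered carbon ring with two double bonds, and carbon monoxide, made up of C5 and O4. In both members, C7-C5 and C8-C5 break, and the one-atom bridge is gone. C1-C9 drops to a single bond. C7-C1 rises to a double bond, and so does C9-C8. C5-O4 rises to a triple bond, with a negative formal charge on C5 and a positive one on O4. The changed group is joined through its methylene carbon to C9 on each side of the reactions. C9 is therefore itself an atom whose bonds change: on the left-hand side it is doubly bonded to C1, on the right-hand side to C8. It also stands next to C8, one of the two carbons that part from C5.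

Structures are not part of the comparison: reactants and products are the gas-phase ones in both media; which member has the lower, that is the more negative, reaction energy is said only for differences above 1.0 kcal/mol; the four reaction energies are electronic energies, computed at B3LYP-D3(BJ)/def2-SVP; both reaction energies are defined alike: the difference between the separate, relaxed molecules of the two sides, with the left-hand side subtracted.

The cyanomethyl member's reaction energy in the gas phase amounts to 9.5 kcal/mol, the acetoxymethyl member's to 12.3 kcal/mol: a difference of 2.8 kcal/mol, and the cyanomethyl member lies lower.

In a conductor-like polarizable continuum model of toluene the cyanomethyl member shows a reaction energy of 10.7 kcal/mol, the acetoxymethyl member one of 12.8 kcal/mol; the cyanomethyl member's reaction energy is the lower of the two, by 2.1 kcal/mol.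

The acetoxymethyl member's reaction energy less the cyanomethyl member's equals the energy of an exchange on paper, in which the acetoxymethyl member's reaction runs forwards and the cyanomethyl member's backwards.

On going from the gas phase to the conductor-like model of toluene the reaction energy of the cyanomethyl member shifts by +1.2 kcal/mol, the one of the acetoxymethyl member by +0.5 kcal/mol; the difference between the two changes by 0.7 kcal/mol, from +2.8 kcal/mol to +2.1 kcal/mol.

Within the class (320 counted pairs from 264 reactions), by size, reaction energies shift by 1.3 kcal/mol in the median and differences change by 0.2 kcal/mol; eight in ten differences change by no more than 0.4 kcal/mol; a lower member is named in the gas phase in 192 pairs; in the conductor-like model of toluene that member stays lower in 178, gives way in none, and the call is too close in 14; that count includes this pair.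

For one more pair from the class, the difference in the conductor-like model of toluene can be put equal to the one in the gas phase, a rule that is off by 0.4 kcal/mol or less eight times out of ten; in 178 of the 192 ranked pairs the lower member stays the same; for a single reaction energy the median shift is 1.3 kcal/mol, two times the difference's 0.2 kcal/mol or more; the accuracy of the continuum model is not what these counts test.

Held against that rule, this pair's difference changes by 0.7 kcal/mol, outside the rule's 0.4 kcal/mol; and the cyanomethyl member keeps the lower reaction energy from the gas phase to the conductor-like model of toluene.

How often such an estimate holds was counted on some computed cases of the class; for further cases it may hold less often.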